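The forecaster came to this step with the drawn structures, the list of bonds that change, the level of theory and the medium, and with no number from the calculation. Partner A is `O=[C:5]=[CH:7]F`, which bears C5 and C7, and partner B is `[O:3]=[CH:2]C(F)F`, which bears C2 and O3. C5 is the central carbon of partner A and still carries its own oxygen, and C7 carries a fluorine and a hydrogen. In partner B, O3 is double-bonded to C2, and C2 also carries the difluoromethyl group. The product as drawn has a four-membered ring. C7-C2 forms and C5-O3 forms in the same step. C7-C5 drops to a single bond, and so does C2-O3.

From these drawings the forecaster reasoned that O3 would act as the nucleophilic end and attack C5. It expected C5-O3 to be well advanced at the transition state. The forecaster reasoned that C7 and C2 would begin to bond only once the ring geometry forced them together, and it expected C7-C2 to be still long at that point. The forecaster argued that the fluorine on C7 should make C5 more electrophilic and help the attack of O3. It thought that the difluoromethyl group on C2 should take electron density from O3 and weaken that first contact. The forecaster judged that the net effect would be a small help to the oxygen attack with no strong acceleration. It assumed that no catalyst or solvent would be there to help, and it expected no relief for the barrier from that side. It reasoned that C5-O3 would be largely formed at the transition state and that C7-C2 would be barely started. The forecaster concluded that such a transition state would be neither clearly early nor clearly late, and that it should be called central.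

Now for what the calculation makes of the step. Unless something else is named, an energy here is a free energy (harmonic, 1 M) at ωB97M-V/def2-TZVP on geometries from B3LYP-D3(BJ)/def2-SVP in the gas phase, and a barrier is counted from the complex of the two partners. Start with the route itself: the path has a single stage. The climb along that route comes out as a 17.3 kcal/mol barrier in free energy (harmonic, 1 M) above the complex of the two partners at ωB97M-V/def2-TZVP//B3LYP-D3(BJ)/def2-SVP in the gas phase. The blind forecast of 31.0 kcal/mol for the barrier in free energy (harmonic, 1 M) above the complex of the two partners at ωB97M-V/def2-TZVP//B3LYP-D3(BJ)/def2-SVP in the gas phase was 13.7 kcal/mol too high. The whole step comes to a reaction energy of -38.8 kcal/mol in free energy (harmonic, 1 M) between the minima at the two ends of the path at ωB97M-V/def2-TZVP//B3LYP-D3(BJ)/def2-SVP in the gas phase.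

A chemist also likes to see the frontier orbitals of the two molecules. The calculation places the HOMO of partner A at -6.6 eV at B3LYP-D3(BJ)/def2-SVP and the LUMO of partner A at -2.3 eV at B3LYP-D3(BJ)/def2-SVP. Its values for the other molecule are the HOMO of partner B at -7.8 eV at B3LYP-D3(BJ)/def2-SVP and the LUMO of partner B at -1.9 eV at B3LYP-D3(BJ)/def2-SVP. Pairing them across the two molecules, the gap from the HOMO of partner B to the LUMO of partner A at B3LYP-D3(BJ)/def2-SVP, 5.6 eV, is larger than the gap from the HOMO of partner A to the LUMO of partner B at B3LYP-D3(BJ)/def2-SVP, 4.7 eV.

Now the ring bonds, one at a time. The optimised structure has C7-C2 measuring 2.26 Å at the transition state. The forecast of 2.30 Å for C7-C2 was 0.04 Å too long, which counts as a hit. For scale, the finished ring has C7-C2 measuring 1.54 Å at the product end of the path. On the oxygen side the saddle point shows C5-O3 measuring 2.00 Å at the transition state. The forecast of 1.80 Å for C5-O3 was 0.20 Å too short. The finished ring has C5-O3 measuring 1.38 Å at the product end of the path.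

Distances tell a bench chemist only so much, and bond orders come next. The bond orders are of Wiberg's kind, in the IAO basis and the charges are IAO charges, at B3LYP-D3(BJ)/def2-SVP. The saddle point carries a bond order of 0.27 for C7-C2 at the transition state and a bond order of 0.27 for C5-O3. The two double bonds of the partners stand at a bond order of 1.37 for C7-C5 and a bond order of 1.53 for C2-O3. Measured against the whole change, C7-C2 has made 27% of its change in bond order, and C5-O3 has made 26% of its change in bond order. The guess that C5-O3 would be well ahead of C7-C2 does not hold: the two bonds are more evenly advanced than forecast. On average the two forming bonds stand at 26% of their change in bond order. The blind forecast that the transition state would be central does not hold: this is an early transition state.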